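Start with what is drawn. One partner is `C#[C:3][C:5](C)=O`: the carbonyl carbon C5 carries a methyl group, the carbonyl oxygen and an ethynyl group attached through C3. The other partner is `[OH:4][C:8]#[CH:7]`: a hydroxyl group, O4 with its hydrogen H4, sits on C8, and C8 is triply bonded to the terminal carbon C7. The products are `C#[CH:3]` and `C[C:5](=O)[CH:7]=[C:8]=[O:4]`. To get there, C5-C7 forms and C3-H4 forms, while C5-C3 breaks and O4-H4 breaks. As drawn, C8-O4 rises to a double bond and C7-C8 drops from a triple to a double bond. The atoms C5, C3, H4, O4, C8 and C7 make up a ring of six atoms at the transition state.

From the structures alone, the forecaster reasoned that C7 would act as a good nucleophile toward C5. It reasoned that the ethynyl group could leave as a fairly good carbanion. The forecaster expected the events at C5 to come first, with C5-C3 stretching before H4 moved. It argued that H4 would stay on oxygen until C3 had taken on carbanion character. The forecaster therefore pictured a single transition state with a second phase expected afterwards, in which H4 would migrate and the ketene would finish forming. It judged that the transition state should sit midway, with partial addition and partial cleavage. On the height of the barrier, the forecaster thought that a good nucleophile and a decent leaving group would be set against the cost of cutting a carbon-carbon bond.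

Now to the computed path. Two conventions are needed: barriers are counted from the complex of the two partners; unless something else is named they are given in electronic energy, in the gas phase, at B3LYP-D3(BJ)/def2-SVP, and bond orders are Wiberg bond orders in the IAO basis.

The place to begin is the reactant end of the stretch, with an eye on where H4 sits between O4 and C3 and on the gap between C5 and C7. 2% into the stretch of the path in which the bonds change, the electronic energy at B3LYP-D3(BJ)/def2-SVP in the gas phase stands at 17.0 kcal/mol above the complex of the two partners; C3-H4 is 1.85 Å long (bond order 0.09), C5-C7 is 2.67 Å long (0.04), O4-H4 is 1.00 Å long (0.74), C5-C3 is 1.53 Å long (0.93).

Where does the top of the climb lie? In the calculation, the transition state comes at 30% of the stretch of the path in which the bonds change. The climb itself comes out as a 38.9 kcal/mol barrier in electronic energy above the complex of the two partners at B3LYP-D3(BJ)/def2-SVP in the gas phase. A single-point energy on the same geometry gives a 48.5 kcal/mol barrier in electronic energy above the complex of the two partners at ωB97M-V/def2-TZVP//B3LYP-D3(BJ)/def2-SVP in the gas phase. As to the height, the blind forecast of 29.0 kcal/mol for the barrier in electronic energy above the complex of the two partners at B3LYP-D3(BJ)/def2-SVP in the gas phase came out 9.9 kcal/mol too low. On the location of the saddle point among the bond changes, the blind forecast that the transition state would be central holds: judged by how far the bond changes have come, the transition state is central.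

Do the bonds change one after the other? For the hydrogen and the new carbon-carbon bond there is an answer: along the path C3-H4 changes before C5-C7. And on the oxygen side of the hydrogen transfer? Along the path O4-H4 changes before C5-C7. The guess that the events at C5 would come first therefore does not hold for C5-C7. Turning to the leaving group and the hydroxyl hydrogen: the blind forecast that C5-C3 would change before O4-H4 along the path stays open: the calculation does not settle it. The forecast that the path would run in two stages does not hold: along the path the bonds change in one stage.

What remains is the product end, where the things to check are whether H4 has settled on C3, how far the ethynyl carbon stands from C5, and what the four bond orders have become. 100% into the stretch of the path in which the bonds change, the electronic energy at B3LYP-D3(BJ)/def2-SVP in the gas phase stands at 21.1 kcal/mol below the complex of the two partners; C3-H4 is 1.07 Å long (bond order 0.92), C5-C7 is 1.57 Å long (0.92), O4-H4 is 1.91 Å long (0.02), C5-C3 is 2.68 Å long (0.02).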